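`C/[N:6]=[CH:4]/[N-:2][N+:3]#[C:8]c1cccc([N+](=O)[O-])c1`

A: One bond has to be made, C8-N6, and the drawing shows none that has to be broken: `C/[N:6]=[CH:4]/[N-:2][N+:3]#[C:8]c1cccc([N+](=O)[O-])c1>>C[n:6]1[cH:4][n:2][n:3][c:8]1-c1cccc([N+](=O)[O-])c1`.

B: Then take me along the chain on the left, atom by atom.

A: N6 carries the methyl group and is drawn double to C4. C4 is joined to N2, which bears the formal negative charge. N2 is joined to N3, which bears the formal positive charge and is drawn triple to C8. C8 carries the benzene ring with the nitro group.

B: So the two ends of that chain are N6 and C8, and closing C8-N6 puts N6, C4, N2, N3 and C8 into one ring.

A: Yes, and on the right C8 keeps its benzene ring and N6 keeps its methyl group.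

B: What about the bonds inside that ring?

A: C8-N3, C4-N6 and N2-C4 are ring bonds in the product as drawn. On the left C8-N3 is drawn triple, C4-N6 double and N2-C4 single.

B: What do we call this step?

A: The step drawn here, read from left to right, is a ring closure of an N-imidoyl nitrile imine to a 4H-1,2,4-triazole.

B: And what do the energies and bond orders refer to?

A: The setting, unless another is named: electronic energy, B3LYP-D3(BJ)/def2-SVP, the gas phase, with a barrier measured from the minimum at the reactant end of the path. By bond order is meant the Wiberg bond order in the IAO basis, by charge the IAO charge.

B: Then to the path. Where does the transition state lie?

A: 16% of the stretch of the path in which the bonds change lies before the transition state. Judged by how far the bond change has come at the transition state, 11% (under 40% early, over 60% late), the transition state is early; the per cent of the stretch says where it lies on the way, which is another measure. Along the path the bonds change in one stage.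

B: How high does the energy stand there?

A: The calculation gives a barrier of 5.4 kcal/mol in electronic energy above the minimum at the reactant end of the path at B3LYP-D3(BJ)/def2-SVP in the gas phase. Beside it stands a barrier of 4.3 kcal/mol in electronic energy above the minimum at the reactant end of the path at ωB97M-V/def2-TZVP//B3LYP-D3(BJ)/def2-SVP in the gas phase.

B: Now C8-N6. How long is it, and what is the energy, at the middle of the stretch?

A: 50% into the stretch of the path in which the bonds change, the electronic energy at B3LYP-D3(BJ)/def2-SVP in the gas phase stands at 0.8 kcal/mol below the minimum at the reactant end of the path; C8-N6 is 2.07 Å long (bond order 0.54).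

B: Where on the stretch is C8-N6 halfway through its change?

A: C8-N6 has made half of its change by 56% of the stretch of the path in which the bonds change.

B: And C8-N6 at the close of the stretch?

A: 99% into the stretch of the path in which the bonds change, the electronic energy at B3LYP-D3(BJ)/def2-SVP in the gas phase stands at 38.9 kcal/mol below the minimum at the reactant end of the path; C8-N6 is 1.47 Å long (bond order 1.13). The point at 99% of that stretch is not the path's end: its energy stands 15.5 kcal/mol above the minimum at the product end of the path. The step has a reaction energy of -54.4 kcal/mol in electronic energy between the minima at the two ends of the path at B3LYP-D3(BJ)/def2-SVP in the gas phase. On the same geometries the more reliable ωB97M-V/def2-TZVP gives this step a reaction energy of -62.8 kcal/mol.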